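`CC[C:3](C)=[N+:2]=[N-:7].CS[C:4]#[CH:5]`

I start with the ring. Five atoms take part in the bond changes: C3, N2, N7, C5 and C4. Three of them come from one molecule, two from the other. Let me write both down.

The three-atom partner is `CC[C:3](C)=[N+:2]=[N-:7]`. C3 carries an ethyl group and a methyl group, and it is drawn with a double bond to N2. N2 has the formal positive charge. N7 sits at the end of the chain and has the formal negative charge.

The two-atom partner is `CS[C:4]#[CH:5]`. C4 bears the methylthio group. C5 bears a hydrogen. A triple bond joins them.

The product is `CC[C@@:3]1(C)[N:2]=[N:7][CH:5]=[C:4]1SC`. I read it atom by atom. C3 is now bonded to C4, so C3-C4 forms. N7 is now bonded to C5, so N7-C5 forms. That makes two new bonds, one at each end of the three-atom chain. C3-N2 drops to a single bond. C4-C5 goes from triple to double as drawn. The formal charges are gone. C3 now has four different neighbours and is a stereocentre.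

I commit to that list. Now the questions. How many stages does the path have? Where on it does the transition state lie? How far along is each new bond there? How high is the barrier?

Before I use any measure of bonding I fix its meaning: the bond orders are of Wiberg's kind, in the IAO basis and the charges are IAO charges. Before any energy I fix the convention: unless something else is named, an energy here is an electronic energy at B3LYP-D3(BJ)/def2-SVP in the gas phase, and a barrier is counted from the complex of the two partners.

I begin at the reactant end and look at the two gaps across which the ring must close. 3% into the stretch of the path in which the bonds change, the electronic energy at B3LYP-D3(BJ)/def2-SVP in the gas phase stands at 6.7 kcal/mol above the complex of the two partners; C3-C4 is 2.67 Å long (bond order 0.06), N7-C5 is 2.57 Å long (0.08).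

That is where the atoms stand there. Next I ask about the shape of the whole path, and the calculation finds that the path runs in one stage.

Then the top. Where is it? On this path the transition state lies at 31% of the stretch of the path in which the bonds change. Read through the bonds, judged by how far the bond changes have come, the transition state is early.

Which of the two new bonds has come further at that point? By the computed bond orders, at the transition state, C3-C4 and N7-C5 are about equally far along.

I also want the midpoint of each new bond along the path. For the carbon-carbon contact, C3-C4 is half changed at 50% of the stretch of the path in which the bonds change. For the nitrogen-carbon contact, N7-C5 is half changed at 55% of that stretch.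

Now the height. The path's own top corresponds to an 11.8 kcal/mol barrier in electronic energy above the complex of the two partners at B3LYP-D3(BJ)/def2-SVP in the gas phase. On the same geometries, the second level yields a 13.4 kcal/mol barrier in electronic energy above the complex of the two partners at ωB97M-V/def2-TZVP//B3LYP-D3(BJ)/def2-SVP in the gas phase.

One look remains, on the product side of the top. I go back to the same two distances and the energy beside them. 73% into the stretch of the path in which the bonds change, the electronic energy at B3LYP-D3(BJ)/def2-SVP in the gas phase stands at 14.9 kcal/mol below the complex of the two partners; C3-C4 is 1.87 Å long (bond order 0.77), N7-C5 is 1.80 Å long (0.79).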